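`C[C:7](=[O:2])[O:6][CH2:8][CH2:4]CCl>>C[C:7]([OH:2])=[O:6].ClC[CH:4]=[CH2:8]`

`C[C:7](=[O:2])[O:6][C@H:8]1CC[CH2:4]1>>C[C:7]([OH:2])=[O:6].C1C[CH:4]=[CH:8]1`

Each of the two reactions drawn here, read from left to right, is an ester pyrolysis (syn elimination of an acid from a carboxylic or carbonic ester).

The 3-chloropropyl member and the cyclobutyl member share the acetate part and the same named atoms: C7 is the carbonyl carbon, O2 its carbonyl oxygen, O6 the ester oxygen, C8 the carbon on O6, and C4 the neighbouring carbon that carries H4. In both, H4-O2 forms, and H4-C4 and C8-O6 break; C4-C8 rises to a double bond, O6-C7 rises to a double bond, and C7-O2 drops to a single bond. H4, O2, C7, O6, C8 and C4 make a ring of six atoms at the transition state. The changed group is the one on O6, and it contains C8 and C4 themselves. In the 3-chloropropyl member it is an open chain: C4 carries a chloromethyl group, whose chlorine stands two bonds from C4. In the cyclobutyl member, C8 and C4 are neighbours in a four-membered ring, closed by two methylene groups. Both members give acetic acid; the 3-chloropropyl member also gives allyl chloride, and the cyclobutyl member gives cyclobutene.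

For either member a barrier is the height above the reactant at its lowest located minimum; at 1.0 kcal/mol or less a gap counts as too close to call; the barriers are told in electronic energy, in the gas phase; the geometries come from B3LYP-D3(BJ)/def2-SVP for both levels.

The 3-chloropropyl member's barrier stands at 48.5 kcal/mol and the cyclobutyl member's at 49.6 kcal/mol at B3LYP-D3(BJ)/def2-SVP; between the two lies a gap of 1.1 kcal/mol, the 3-chloropropyl member being the lower.

At ωB97M-V/def2-TZVP the barrier is 52.2 kcal/mol for the 3-chloropropyl member and 54.2 kcal/mol for the cyclobutyl member: the two lie 2.0 kcal/mol apart, and the 3-chloropropyl member has the lower barrier.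

With the change of level the 3-chloropropyl member's barrier moves by +3.7 kcal/mol and the cyclobutyl member's by +4.6 kcal/mol; with its sign, as the cyclobutyl member's barrier less the 3-chloropropyl member's, the gap reads +1.1 kcal/mol and then +2.0 kcal/mol: a move of 0.9 kcal/mol.

With 154 pairs of 164 reactions of this class counted, a gap moves by 0.6 kcal/mol in the median where a barrier moves by 4.7 kcal/mol (sizes alone), and by 1.1 kcal/mol or less in eight pairs of ten; among the 102 pairs with a called gap at B3LYP-D3(BJ)/def2-SVP the order is the same at ωB97M-V/def2-TZVP for 92, the other way round for none and too close to call for 10; this pair is one of those counted.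

Should a further pair of this class come up, the gap at ωB97M-V/def2-TZVP is estimated as the gap at B3LYP-D3(BJ)/def2-SVP, plus or minus 1.1 kcal/mol in eight cases of ten; a single barrier is another matter: its median move, 4.7 kcal/mol, is at least twice the gap's, 0.6 kcal/mol; none of these numbers says how accurate either level is.

This pair's own move of the gap, 0.9 kcal/mol, lies within the 1.1 kcal/mol of eight in ten; and the order stands: the lower barrier is the 3-chloropropyl member's at B3LYP-D3(BJ)/def2-SVP and at ωB97M-V/def2-TZVP.

How often such an estimate holds was counted on some computed cases of the class; for further cases it may hold less often.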